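On the left of `C[C:4](C)(/[CH:7]=[CH:1]/c1ccc(C#N)cc1)[S:6][C:5]#[N:2]>>C[C:4](C)=[CH:7][C@H:1](c1ccc(C#N)cc1)[N:2]=[C:5]=[S:6]`, C4 carries two methyl groups and the sulfur S6, and it is joined to the alkene carbon C7. C1, the other alkene carbon, bears a benzene ring with a cyano group para to the chain. S6 is bonded to C5, and C5 is joined to the terminal nitrogen N2 by a triple bond. The step drawn here, read from left to right, is a [3,3]-sigmatropic rearrangement of an allylic cyanate or thiocyanate to an isocyanate or isothiocyanate.

Comparing the two sides, N2-C1 forms and S6-C4 breaks. C5-S6 rises to a double bond, C4-C7 rises to a double bond, C7-C1 drops to a single bond, and N2-C5 drops from a triple to a double bond. At the saddle point, the reacting atoms N2, C5, S6, C4, C7 and C1 form a ring of six atoms. The saddle point and the minima on both sides were optimised at B3LYP-D3(BJ)/def2-SVP in the gas phase, and each further level named below is a single point on those same geometries. How high is the barrier at each level, and what energy separates the two sides of the step? How far does each single point stand from the geometry's own level?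

Unless something else is named, an energy here is an electronic energy at B3LYP-D3(BJ)/def2-SVP in the gas phase and a barrier is counted from the reactant at its lowest located minimum. At the geometry's own level, the step faces a 14.6 kcal/mol barrier in electronic energy above the reactant at its lowest located minimum at B3LYP-D3(BJ)/def2-SVP in the gas phase. The first single point returns a 15.0 kcal/mol barrier in electronic energy above the reactant at its lowest located minimum at B3LYP/6-31G(d)//B3LYP-D3(BJ)/def2-SVP in the gas phase. One functional with two basis sets comes next, with an 18.4 kcal/mol barrier in electronic energy above the reactant at its lowest located minimum at PBE0-D3(BJ)/def2-SVP//B3LYP-D3(BJ)/def2-SVP in the gas phase and an 18.9 kcal/mol barrier in electronic energy above the reactant at its lowest located minimum at PBE0-D3(BJ)/def2-TZVP//B3LYP-D3(BJ)/def2-SVP in the gas phase. The two other functionals return a 22.6 kcal/mol barrier in electronic energy above the reactant at its lowest located minimum at M06-2X/6-311+G(d,p)//B3LYP-D3(BJ)/def2-SVP in the gas phase and a 22.5 kcal/mol barrier in electronic energy above the reactant at its lowest located minimum at ωB97X-D/def2-TZVP//B3LYP-D3(BJ)/def2-SVP in the gas phase.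

Now the two ends of the path, taken in the same sequence of levels. The step comes with a reaction energy of -7.7 kcal/mol in electronic energy between the reactant and the product, each at its lowest located minimum at B3LYP-D3(BJ)/def2-SVP in the gas phase, and the first single point returns a reaction energy of -7.5 kcal/mol in electronic energy between the reactant and the product, each at its lowest located minimum at B3LYP/6-31G(d)//B3LYP-D3(BJ)/def2-SVP in the gas phase. The pair with one functional and two basis sets returns a reaction energy of -9.1 kcal/mol in electronic energy between the reactant and the product, each at its lowest located minimum at PBE0-D3(BJ)/def2-SVP//B3LYP-D3(BJ)/def2-SVP in the gas phase and a reaction energy of -5.1 kcal/mol in electronic energy between the reactant and the product, each at its lowest located minimum at PBE0-D3(BJ)/def2-TZVP//B3LYP-D3(BJ)/def2-SVP in the gas phase. The two other functionals return a reaction energy of -2.7 kcal/mol in electronic energy between the reactant and the product, each at its lowest located minimum at M06-2X/6-311+G(d,p)//B3LYP-D3(BJ)/def2-SVP in the gas phase and a reaction energy of -4.9 kcal/mol in electronic energy between the reactant and the product, each at its lowest located minimum at ωB97X-D/def2-TZVP//B3LYP-D3(BJ)/def2-SVP in the gas phase.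

Each barrier can now be set against the value at the geometry's own level. For the first single point, in electronic energy in the gas phase, the change from B3LYP-D3(BJ)/def2-SVP to B3LYP/6-31G(d)//B3LYP-D3(BJ)/def2-SVP moves the barrier, counted from the reactant at its lowest located minimum, by 0.4 kcal/mol: the two values count as about the same. Turning to the first member of the pair, in electronic energy in the gas phase, the change from B3LYP-D3(BJ)/def2-SVP to PBE0-D3(BJ)/def2-SVP//B3LYP-D3(BJ)/def2-SVP raises the barrier, counted from the reactant at its lowest located minimum, by 3.8 kcal/mol. For its second member, in electronic energy in the gas phase, the change from B3LYP-D3(BJ)/def2-SVP to PBE0-D3(BJ)/def2-TZVP//B3LYP-D3(BJ)/def2-SVP raises the barrier, counted from the reactant at its lowest located minimum, by 4.3 kcal/mol. For the first of the two other functionals, in electronic energy in the gas phase, the change from B3LYP-D3(BJ)/def2-SVP to M06-2X/6-311+G(d,p)//B3LYP-D3(BJ)/def2-SVP raises the barrier, counted from the reactant at its lowest located minimum, by 8.0 kcal/mol. For the second, in electronic energy in the gas phase, the change from B3LYP-D3(BJ)/def2-SVP to ωB97X-D/def2-TZVP//B3LYP-D3(BJ)/def2-SVP raises the barrier, counted from the reactant at its lowest located minimum, by 7.9 kcal/mol.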